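How do the exo and endo paths compare when `[CH2:3]=[N+:5]([O-:4])c1ccccc1` adds to `[CH:1]1=[CH:9]C1`?

Let us start with the ring of five reacting atoms in which the bonds change. C3, N5 and O4 come from the nitrone, and C9 and C1 come from the cyclopropene. Take the nitrone and read it atom by atom. C3 carries two hydrogens and is double-bonded to N5. N5 bears the phenyl ring and a formal positive charge, and O4 bears a formal negative charge. Now the cyclopropene: C9 and C1 are the two doubly bonded carbons of a three-membered ring, and the third ring atom is a methylene carbon.

Two bonds form. C3-C9 joins carbon to carbon, and O4-C1 joins oxygen to carbon. With these two bonds the five-membered ring closes. C3-N5 drops to a single bond, and C9-C1 drops to a single bond as well. The phenyl ring on N5 takes part in none of the drawn changes. Written out with its labels, the reaction is `c1ccc([N+:5](=[CH2:3])[O-:4])cc1.C1[CH:9]=[CH:1]1>>c1ccc([N:5]2[CH2:3][C@H:9]3C[C@H:1]3[O:4]2)cc1`. In the product, the three-membered ring survives and shares C9-C1 with the new five-membered ring.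

So where is the fork? Both paths make the same two bonds between the same atoms, and they differ by name, exo and endo. The exo path ends in `c1ccc([N:5]2[CH2:3][C@H:9]3C[C@H:1]3[O:4]2)cc1` and the endo path ends in `c1ccc([N:5]2[CH2:3][C@@H:9]3C[C@@H:1]3[O:4]2)cc1`. Compare those two drawings and you will find that they differ in the stereo marks at C9 and C1. They are mirror images, and each path gives both equally, so the hand drawn is arbitrary and does not set the paths apart.

That leaves several questions open. How high is the barrier on each path? How far apart do the two barriers lie? At each transition state, how do the two new bonds stand against each other? And do the two transition states differ in their distances and charges?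

Let us take the heights now. What follows is electronic energy at ωB97M-V/def2-TZVP on geometries from B3LYP-D3(BJ)/def2-SVP in the gas phase wherever nothing else is named, with each barrier counted from the separated molecules. Setting the two transition states side by side, the barrier in electronic energy above the separated molecules at ωB97M-V/def2-TZVP//B3LYP-D3(BJ)/def2-SVP in the gas phase on the exo path, 2.5 kcal/mol, and that on the endo path, 3.2 kcal/mol, are about the same. As a single gap, the barrier in electronic energy above the separated molecules at ωB97M-V/def2-TZVP//B3LYP-D3(BJ)/def2-SVP in the gas phase of the endo path and that of the exo path lie 0.7 kcal/mol apart, which counts as about the same. For the fork itself, the exo path and the endo path lie too close to name a winner.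

What about the far end of each path, where the products lie? There, the reaction energy in electronic energy between the separate, relaxed molecules of the two sides at ωB97M-V/def2-TZVP//B3LYP-D3(BJ)/def2-SVP in the gas phase on the exo path, -63.1 kcal/mol, and that on the endo path, -63.1 kcal/mol, are about the same.

Next we can look inside the transition states, at the bonds being made. The charges are IAO charges and the bond orders are of Wiberg's kind, in the IAO basis, at B3LYP-D3(BJ)/def2-SVP. Take the exo path: which of the two new bonds has come further? At the exo transition state, C3-C9 and O4-C1 are about equally far along. Put the same question to the endo path. At the endo transition state, C3-C9 and O4-C1 are about equally far along.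

Where along its path does each saddle point stand, nearer the separated molecules or nearer the product? The transition state is early in both paths.

Do the two structures differ at the atoms where the bonds are changing? The two paths are about the same in the C3-C9 distance, the O4-C1 distance, the charge on C3, the charge on O4, the charge on C9 and the charge on C1, all at the transition state.

One more look remains, at the pair of barriers from the method that supplied the geometries. In the calculation, the barrier in electronic energy above the separated molecules at B3LYP-D3(BJ)/def2-SVP in the gas phase on the exo path, -2.1 kcal/mol, and that on the endo path, -1.8 kcal/mol, are about the same.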